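Good morning, everyone; let us walk through this one together. You start at the reactant end of the path, with the two partners as drawn: `C[N+:6](=[CH2:9])[CH2-:7].COC[CH:2]=[C:1](C)C>>COC[C@@H:2]1[CH2:9][N:6](C)[CH2:7][C:1]1(C)C`. As drawn, from left to right, this step is a 1,3-dipolar cycloaddition of an azomethine ylide to an alkene.

Take the left-hand partner, `C[N+:6](=[CH2:9])[CH2-:7]`. N6 carries a methyl group and a formal positive charge. It is double-bonded to C9 and single-bonded to C7, and C7 is the carbon with the formal negative charge. Both C9 and C7 carry two hydrogens. Now the right-hand partner, `COC[CH:2]=[C:1](C)C`. C1 and C2 are joined by a double bond. C1 carries two methyl groups, while C2 carries one hydrogen and the methoxymethyl group.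

Now compare the product, `COC[C@@H:2]1[CH2:9][N:6](C)[CH2:7][C:1]1(C)C`, and you can read off two new bonds: C9-C2 forms and C7-C1 forms. In other words, C9 goes to the carbon with the methoxymethyl group, and C7 goes to the carbon with the two methyl groups. That closes a five-membered ring made of C1, C2, C9, N6 and C7. In the same drawing, C9-N6 drops to a single bond, and C2-C1 drops to a single bond. N6 is neutral in the product. Notice what stays in place: the methoxymethyl group on C2, the two methyl groups on C1 and the methyl group on N6 all reappear on the same atoms.

Two conventions now, for everything that comes next. First, unless the sentence names something else, read every energy as electronic energy at B3LYP-D3(BJ)/def2-SVP in the gas phase and every barrier as measured from the complex of the two partners. Also, the bond orders are of Wiberg's kind, in the IAO basis and the charges are IAO charges.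

Keep your eye on C9 and C2, and on C7 and C1. 1% into the stretch of the path in which the bonds change, the electronic energy at B3LYP-D3(BJ)/def2-SVP in the gas phase stands at 2.3 kcal/mol above the complex of the two partners; C9-C2 is 2.97 Å long (bond order 0.05), C7-C1 is 2.97 Å long (0.05).

Where does the transition state lie? The transition state lies at 40% of the stretch of the path in which the bonds change. The atoms C1, C2, C9, N6 and C7 form a ring of five atoms at that saddle point, and the calculation has it endo, with the methoxymethyl group on C2 as the reference group. How high does the path stand there? The calculation gives a barrier of 5.2 kcal/mol at B3LYP-D3(BJ)/def2-SVP in the gas phase, in electronic energy, above the complex of the two partners. Beside it stands a barrier of 8.1 kcal/mol at ωB97M-V/def2-TZVP//B3LYP-D3(BJ)/def2-SVP in the gas phase, in electronic energy, above the complex of the two partners.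

How far have the changes at C9, C2, C7 and C1 come at that saddle point? Judged by how far the bond changes have come at the transition state, 24% on average (under 40% early, over 60% late), the transition state is early; the per cent of the stretch says where it lies on the way, which is another measure. Along the path the bonds change in one stage.

Now go on along the path and stay with C9-C2 and C7-C1. 97% into the stretch of the path in which the bonds change, the electronic energy at B3LYP-D3(BJ)/def2-SVP in the gas phase stands at 41.7 kcal/mol below the complex of the two partners; C9-C2 is 1.77 Å long (bond order 0.90), C7-C1 is 1.71 Å long (0.90).

The point at 97% of that stretch is not the path's end: its energy stands 13.3 kcal/mol above the minimum at the product end of the path. The step as computed comes to a reaction energy of -55.0 kcal/mol at B3LYP-D3(BJ)/def2-SVP in the gas phase, in electronic energy, between the minima at the two ends of the path.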